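The bonds to be broken and made stand in `CC[C@@:2]1(C2CCCC2)[CH2:3][C:4](=O)[O:6]1>>CC[C:2](C1CCCC1)=[CH2:3].O=[C:4]=[O:6]`: C3-C4 and C2-O6 break, while C3-C2 and O6-C4 rise to double bonds. As drawn, from left to right, this step is a loss of carbon dioxide from a beta-lactone ([2+2] cycloreversion to an alkene). The reactant `CC[C@@:2]1(C2CCCC2)[CH2:3][C:4](=O)[O:6]1` contains a ring of four atoms, which runs from C2 to C3, from C3 to C4, from C4 to O6 and from O6 back to C2. O6 is the ring oxygen and is singly bonded to C2 and to C4. C4 is the carbonyl carbon of the ring, and its doubly bonded oxygen lies outside the ring and carries no label. C3 is a methylene group between C2 and C4, with two hydrogens. C2 is the stereocentre of the reactant, and its four different neighbours are O6, C3, an ethyl group and a cyclopentyl group. The ethyl group and the cyclopentyl group are attached at C2 alone, and neither has a bond on the list of changes. No bond forms between atoms that were unbonded in the reactant, and no hydrogen changes its atom. One molecule gives two. The alkene `[CH2:3]=[C:2](CC)C1CCCC1` has a new double bond between C2 and C3, with C3 as a terminal methylene end and C2 bearing the ethyl and cyclopentyl groups, so C2 is no longer a stereocentre. The second product, `O=[C:4]=[O:6]`, is free carbon dioxide, in which C4 bears two double bonds, one to O6 and one to the unlabelled oxygen. Counted from the reactant at its lowest located minimum; in this class one molecule passes through the saddle point; all at B3LYP-D3(BJ)/def2-SVP in the gas phase, the geometries and harmonic frequencies too. Vibrations keep half a quantum each even at absolute zero: the zero-point energy; its change on the way to the saddle point goes into the barrier. A correction of -2.4 kcal/mol leads from 31.9 kcal/mol in electronic energy to 29.5 kcal/mol with zero-point energy. In the 170 reactions counted for this class the median correction is -2.4 kcal/mol, four in five from -2.8 kcal/mol to -2.0 kcal/mol. Among these reactions a correction of -2.4 kcal/mol brought the electronic barrier to the one with zero-point energy, within a margin of 0.4 kcal/mol, in at least four cases in five. Here: 31.9 kcal/mol less 2.4 kcal/mol leaves 29.5 kcal/mol, against 29.5 kcal/mol computed: 0.0 kcal/mol apart, inside the margin.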